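The question: how does `Clc1ccccc1[C:6]#[N+:3][O-:1].C/[CH:5]=[CH:8]\C=O>>C[C@H:5]1[C:6](c2ccccc2Cl)=[N:3][O:1][C@H:8]1C=O` run along its path, where does its transition state lie, and do its bonds change together or one after the other?

Two bonds have to be made, C6-C5 and O1-C8. The drawing marks no bond as broken outright. In `[O-:1][N+:3]#[C:6]c1ccccc1Cl`, C6 carries the ring bearing the chlorine and is joined by a triple bond to N3, which has a positive formal charge; O1 sits on N3 and has a negative formal charge. In `C/[CH:5]=[CH:8]\C=O`, C5 and C8 are the two carbons of the double bond: C5 carries the methyl group and C8 carries the carbonyl group. On the right-hand side C5-C8 drops to a single bond, C6-N3 is drawn as a double bond, and the formal charges on N3 and O1 are gone. O1, N3, C6, C5 and C8 make up a new ring of five atoms, so the two ends of the three-atom unit C6, N3, O1 have both been tied to the two carbons of the double bond.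

As drawn, from left to right, this step is a 1,3-dipolar cycloaddition of a nitrile oxide to an alkene.

The drawings alone leave open the height of the barrier, the place of the transition state and the order of the bond changes. What follows is electronic energy at B3LYP-D3(BJ)/def2-SVP in the gas phase, with each barrier counted from the complex of the two partners, wherever nothing else is named. By bond order is meant the Wiberg bond order in the IAO basis, by charge the IAO charge.

Where does the transition state lie? In the calculation, the transition state is reached at 33% of the stretch of the path in which the bonds change. The atoms to look at there are those of the two new bonds, C6-C5 and O1-C8: once 33% of the stretch of the path in which the bonds change lies behind, the electronic energy at B3LYP-D3(BJ)/def2-SVP in the gas phase has come to 16.4 kcal/mol above the complex of the two partners; C6-C5 measures 2.11 Å (bond order 0.35), O1-C8 measures 2.35 Å (0.20). How far have the bond changes come at this saddle point? Judged by how far the bond changes have come at the transition state, 29% on average (under 40% early, over 60% late), the transition state is early; the per cent of the stretch says where it lies on the way, which is another measure.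

In the optimised transition state the reacting atoms form a ring of five atoms, and the shape is s-cis: the non-reacting carbonyl group on C8 has its oxygen on the same side of its bond to C8 as the double bond C5-C8.

The climb to this saddle point comes out as a barrier of 16.4 kcal/mol at B3LYP-D3(BJ)/def2-SVP in the gas phase, in electronic energy, above the complex of the two partners. Beside it stands a barrier of 19.2 kcal/mol at ωB97M-V/def2-TZVP//B3LYP-D3(BJ)/def2-SVP in the gas phase, in electronic energy, above the complex of the two partners.

Along the path the bonds change in one stage. Within that stage, do the two new bonds change together or one after the other? Along the path O1-C8 lags behind C6-C5. The midpoints of the two bonds give the place of each: C6-C5 is half changed at 42% of the stretch of the path in which the bonds change, and O1-C8 is half changed at 60% of that stretch.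

The last place to look at C6-C5 and O1-C8 is the close of the stretch: once 100% of the stretch of the path in which the bonds change lies behind, the electronic energy at B3LYP-D3(BJ)/def2-SVP in the gas phase has come to 19.8 kcal/mol below the complex of the two partners; C6-C5 measures 1.54 Å (bond order 0.96), O1-C8 measures 1.55 Å (0.86).

From the point at 100% of that stretch the energy has 7.6 kcal/mol yet to fall to the minimum at the product end of the path. The step as a whole has a -27.4 kcal/mol reaction energy at B3LYP-D3(BJ)/def2-SVP in the gas phase, in electronic energy, between the minima at the two ends of the path. With the geometries unchanged, a better level, ωB97M-V/def2-TZVP, gives this step a reaction energy of -38.4 kcal/mol.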